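`COC(=O)c1ccc([C:1]2=[CH:7][O:4][C:3]2(C)C)cc1`

Same in both reactions: a four-membered ring of C1, C7, O4 and C3, two methyl groups on C3, one hydrogen on C7. Both open the same way, as drawn for the 4-(methoxycarbonyl)phenyl member, `COC(=O)c1ccc([C:1]2=[CH:7][O:4][C:3]2(C)C)cc1>>COC(=O)c1ccc([C:1]([CH:7]=[O:4])=[C:3](C)C)cc1`, and for the trifluoroacetyl member, `C[C:3]1(C)[O:4][CH:7]=[C:1]1C(=O)C(F)(F)F>>C[C:3](C)=[C:1](C(=O)C(F)(F)F)[CH:7]=[O:4]`. Reading the drawings: O4-C3 breaks, C1-C3 rises to a double bond, C7-C1 drops to a single bond, O4-C7 rises to a double bond. The ring is gone and C7 ends up as an aldehyde carbon.

What differs is the group on C1. One member has a benzene ring there, with a methyl ester para to C1; the other has a ketone carbonyl bearing a trifluoromethyl group. C1 keeps all its neighbours, but both of its ring bonds change order as drawn, and it is bonded directly to C3, the atom that loses O4. So the change sits on a reacting atom, right next to the bond that breaks.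

Open questions for this pair: what does the swap do to the barrier? How long is O4-C3 at each transition state? Where does each transition state stand on the path? What charge sits on O4 and on C3 there? Where does each step end?

A note to self: the setting, unless another is named: electronic energy, ωB97M-V/def2-TZVP//B3LYP-D3(BJ)/def2-SVP, the gas phase; a barrier is measured from the reactant at its lowest located minimum. Start with the barrier itself: going from the trifluoroacetyl member to the 4-(methoxycarbonyl)phenyl member raises the barrier in electronic energy above the reactant at its lowest located minimum at ωB97M-V/def2-TZVP//B3LYP-D3(BJ)/def2-SVP in the gas phase by 5.4 kcal/mol, from 22.4 kcal/mol to 27.8 kcal/mol. For comparison, the barrier in electronic energy above the reactant at its lowest located minimum at B3LYP-D3(BJ)/def2-SVP in the gas phase for the trifluoroacetyl member, 18.9 kcal/mol, is lower than that for the 4-(methoxycarbonyl)phenyl member, 24.0 kcal/mol.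

Second note to self, needed for the transition states: the bond orders are of Wiberg's kind, in the IAO basis and the charges are IAO charges, at B3LYP-D3(BJ)/def2-SVP. The carbon end of the breaking bond, C3, is the neighbour of C1. How long is O4-C3 at each saddle point? O4-C3 at the transition state of the 4-(methoxycarbonyl)phenyl member, 2.09 Å, is shorter than that bond at the transition state of the trifluoroacetyl member, 2.14 Å. And the position of each on the path? The transition state of the trifluoroacetyl member is late, and the transition state of the 4-(methoxycarbonyl)phenyl member is central. Where does each step end? The reaction energy in electronic energy between the reactant and the product, each at its lowest located minimum at ωB97M-V/def2-TZVP//B3LYP-D3(BJ)/def2-SVP in the gas phase for the trifluoroacetyl member, -10.4 kcal/mol, is higher than that for the 4-(methoxycarbonyl)phenyl member, -16.0 kcal/mol.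

Back to the two ends of the breaking bond at the transition state. On the oxygen end, the charge on O4 at the transition state of the trifluoroacetyl member, -0.43 e, and that at the transition state of the 4-(methoxycarbonyl)phenyl member, -0.45 e, are about the same. On the carbon end, the charge on C3 at the transition state of the trifluoroacetyl member, 0.32 e, is more positive than that at the transition state of the 4-(methoxycarbonyl)phenyl member, 0.28 e. Does the charge on C3 go along with the barrier here?

In this pair the lower barrier in electronic energy above the reactant at its lowest located minimum at ωB97M-V/def2-TZVP//B3LYP-D3(BJ)/def2-SVP in the gas phase goes with the more positive charge on C3 at the transition state.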